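Which bonds have to break, and which change their order, in `C[Si](C)(C)C[C:6]1=[C:3](Cl)[C:7](=[O:8])[C:1](=[O:4])[N:2]1C>>C[Si](C)(C)C/[C:6](=[N:2]\C)[C:3](Cl)=[C:7]=[O:8].[C-:1]#[O+:4]`?

The step drawn here, read from left to right, is a loss of carbon monoxide from a pyrrole-2,3-dione to an imidoylketene.

Two bonds break: N2-C1 and C1-C7. These are the two ring bonds held by C1, and C1 has no other bond to the ring. No bond forms between atoms that are apart in the reactant; every other change on the way to the products is a change of order between atoms already bonded.

Now read the reactant, `C[N:2]1[C:1](=[O:4])[C:7](=[O:8])[C:3](Cl)=[C:6]1C[Si](C)(C)C`, around its ring. The ring has five atoms: N2, C1, C7, C3 and C6. N2 bears a methyl group and is bonded to C1 and C6. C1 carries O4 as a carbonyl oxygen, and C7, bonded to it, carries O8 as a second carbonyl oxygen, so the two carbonyl carbons stand side by side. C3 bears the chlorine atom and is joined to C6 by a carbon-carbon double bond. C6 bears a trimethylsilylmethyl group: a methylene carbon linked to a silicon atom that holds three methyl groups. The methyl group on N2, the chlorine on C3 and the methylene carbon on C6 keep their places throughout.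

The larger product, `C/[N:2]=[C:6](\C[Si](C)(C)C)[C:3](Cl)=[C:7]=[O:8]`, is an open chain. In it, N2-C6 rises to a double bond, C3-C6 drops to a single bond, and C7-C3 rises to a double bond. C7 is now doubly bonded to both C3 and O8, which makes it the central carbon of the ketene unit. The other product, `[C-:1]#[O+:4]`, consists of C1 and O4 alone: C1-O4 rises to a triple bond, drawn with a formal minus charge on C1 and a formal plus charge on O4.

B3LYP-D3(BJ)/def2-SVP for energies, geometries and harmonic frequencies alike, an ideal gas at 298.15 K and 1 atm; in this class one molecule passes through the saddle point, and barriers count from the reactant at its lowest located minimum.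

A Gibbs free energy of activation adds to the electronic barrier the changes in zero-point energy, thermal enthalpy and, times minus the temperature, entropy.

The barrier goes from 51.7 kcal/mol in electronic energy to 46.5 kcal/mol in free energy: by -5.2 kcal/mol.

By itself the entropy term is -2.4 kcal/mol: on one molecule's way to the saddle point, translation and nearly all rotation stay as they were.

In the 176 reactions counted for this class the median correction is -4.8 kcal/mol, four in five from -5.5 kcal/mol to -4.2 kcal/mol; here it lies inside that range.

What to try on a further reaction of the class: take off 4.8 kcal/mol, allow a margin of 0.7 kcal/mol; at least four cases in five stayed inside that.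

For this reaction the median correction gives 46.9 kcal/mol, the computed barrier 46.5 kcal/mol: a gap of 0.4 kcal/mol, inside the margin.

How often such an estimate holds was counted on some computed cases of the class; for further cases it may hold less often.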